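Let me read the drawing. The methyl member is `C/[CH:8]=[N+:9](/C)[O-:1].C[C:4](C)=[CH:3]OC(F)(F)F>>C[C@@H:8]1[N:9](C)[O:1][C:4](C)(C)[C@H:3]1OC(F)(F)F`. The acetyl member is `CC(=O)/[CH:8]=[N+:9](/C)[O-:1].C[C:4](C)=[CH:3]OC(F)(F)F>>CC(=O)[C@H:8]1[N:9](C)[O:1][C:4](C)(C)[C@@H:3]1OC(F)(F)F`. On the alkene, C3 carries the trifluoromethoxy group and C4 carries two methyl groups. On the other partner, N9 carries a methyl group and O1. C8 carries the one group that varies: methyl in one member, acetyl in the other. I commit to the bonds now. C8-C3 forms and O1-C4 forms. The product is a five-membered ring. The varied group stands directly on an atom where a new bond forms.

What would the structures alone lead someone to think? The forecaster reasoned that the trifluoromethyl group would blunt the donation of the ether oxygen. It reasoned that the alkene would be only moderately nucleophilic. The barrier should then depend mainly on how good an electrophile the nitrone would be. A methyl group on C8 would donate weakly and would give a mediocre match. An acetyl group should pull electron density away from C8 and should make C8 a better partner for C3. The forecaster judged that the conjugation given up by the acetyl nitrone would count for less than this activation. The forecaster expected the acetyl member to have the lower barrier. It guessed a size for the gap as well.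

Unless the sentence names something else, read every energy as electronic energy at ωB97M-V/def2-TZVP on geometries from B3LYP-D3(BJ)/def2-SVP in the gas phase and every barrier as measured from the separated molecules. The blind forecast that the acetyl member would have the lower barrier holds: the barrier in electronic energy above the separated molecules at ωB97M-V/def2-TZVP//B3LYP-D3(BJ)/def2-SVP in the gas phase for the acetyl member, 13.9 kcal/mol, is lower than that for the methyl member, 15.5 kcal/mol. As for the size of the gap, the blind forecast of 3.0 kcal/mol for the gap by which the acetyl member would lie below the other, both barriers taken in electronic energy above the separated molecules at ωB97M-V/def2-TZVP//B3LYP-D3(BJ)/def2-SVP in the gas phase, came out 1.4 kcal/mol too large, which counts as a hit. In the calculation, the barrier in electronic energy above the separated molecules at ωB97M-V/def2-TZVP//B3LYP-D3(BJ)/def2-SVP in the gas phase of the methyl member lies 1.6 kcal/mol above that of the acetyl member.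

Now I look at each transition state. Charges are IAO charges and bond orders are Wiberg bond orders in the IAO basis, at B3LYP-D3(BJ)/def2-SVP. In both members the reacting atoms form a ring of five atoms, endo, and the acetyl member is s-trans at its carbonyl group. I place the two on the path next: the transition state is early in both members.

The group sits on C8. I ask about C8-C3 and then about O1-C4. The two members are about the same in the share of its change in bond order that C8-C3 has made, the share of its change in bond order that O1-C4 has made, the charge on O1 and the charge on C4, all at the transition state.

Next I go to the atom that carries the group. At C8, the charge on C8 at the transition state of the acetyl member, -0.09 e, is more negative than that at the transition state of the methyl member, -0.01 e. I move to the partner atom of that bond. At C3, the acetyl member shows a charge of -0.01 e on C3 at the transition state of the acetyl member, and the methyl member shows a charge of -0.03 e on C3 at the transition state of the methyl member.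

Where does the step end? The reaction energy in electronic energy between the separate, relaxed molecules of the two sides at ωB97M-V/def2-TZVP//B3LYP-D3(BJ)/def2-SVP in the gas phase for the acetyl member, -34.7 kcal/mol, is higher than that for the methyl member, -36.1 kcal/mol.

How far does the effect hang on the level? The barrier in electronic energy above the separated molecules at B3LYP-D3(BJ)/def2-SVP in the gas phase for the acetyl member, 9.7 kcal/mol, and that for the methyl member, 9.7 kcal/mol, are about the same.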